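The reactant end of the path, where no bond has started to change, holds two molecules, and the reaction as drawn is `C[CH:6]=[CH2:9].C[CH2:8][N:5](O)[CH:4]=O>>C/[CH:8]=[N:5]/O.C[CH:6]([CH:4]=O)[CH3:9]`. The alkene `[CH2:9]=[CH:6]C` has its double bond between C6 and C9, and a methyl group stands on C6. In the second partner, `C[CH2:8][N:5](O)[CH:4]=O`, the nitrogen N5 bears three groups: a hydroxyl group, a formyl group attached through its carbon C4, and an ethyl group attached through C8. H8 is one of the hydrogens on C8.

Comparing the two sides of the arrow shows what must happen. Two bonds form, C9-H8 and C6-C4, and two bonds break, H8-C8 and C4-N5. C8-N5 rises to a double bond, and C6-C9 drops to a single bond. H8 therefore passes from C8 to C9, while the formyl carbon C4 passes from N5 to C6. The oxime `C/[CH:8]=[N:5]/O` keeps the hydroxyl group on N5, and the aldehyde `C[CH:6]([CH3:9])[CH:4]=O` carries the formyl group on C6. At the transition state the reacting atoms C8, H8, C9, C6, C4 and N5 form a ring of six atoms.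

Two questions are open. Where on the path does the transition state lie? And do the four bonds change together or one after the other?

Unless something else is named, an energy here is an electronic energy at B3LYP-D3(BJ)/def2-SVP in the gas phase, and a barrier is counted from the complex of the two partners. The bond orders are of Wiberg's kind, in the IAO basis.

The atoms to watch are H8, between C8 and C9, and the pair C6 and C4, with N5 on the far side of C4. 26% into the stretch of the path in which the bonds change, the electronic energy at B3LYP-D3(BJ)/def2-SVP in the gas phase stands at 50.3 kcal/mol above the complex of the two partners; C9-H8 is 1.26 Å long (bond order 0.61), C6-C4 is 2.16 Å long (0.33), H8-C8 is 1.54 Å long (0.32), C4-N5 is 1.45 Å long (0.98).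

What, then, is the position of the transition state? The transition state comes at 29% of the stretch of the path in which the bonds change, and judged by how far the bond changes have come, the transition state is central. How high does it stand? The calculation finds a barrier in electronic energy above the complex of the two partners at B3LYP-D3(BJ)/def2-SVP in the gas phase that comes to 50.7 kcal/mol, and beside it stands a barrier in electronic energy above the complex of the two partners at ωB97M-V/def2-TZVP//B3LYP-D3(BJ)/def2-SVP in the gas phase that comes to 58.8 kcal/mol.

How do the four bonds stand against one another at this saddle point? At the transition state, H8-C8 and C9-H8 are about equally far along. Among the bonds to carbon and hydrogen, at the transition state, C6-C4 is less advanced than C9-H8. For the two bonds at C4, at the transition state, C4-N5 is less advanced than C6-C4.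

The second question concerns the whole stretch. The path runs in one stage. H8-C8 is half changed at 22% of the stretch of the path in which the bonds change, and C9-H8 is half changed at 23% of that stretch. C6-C4 is half changed at 35% of that stretch, and C4-N5 is half changed at 57% of that stretch. As for the sequence, along the path C4-N5 lags behind H8-C8, and along the path C6-C4 changes before C4-N5.

The next place to look is C4, between C6 and N5, at the close of the stretch, together with H8 on its way from C8 to C9. 100% into the stretch of the path in which the bonds change, the electronic energy at B3LYP-D3(BJ)/def2-SVP in the gas phase stands at 12.3 kcal/mol above the complex of the two partners; C9-H8 is 1.09 Å long (bond order 0.96), C6-C4 is 1.56 Å long (0.95), H8-C8 is 2.38 Å long (0.01), C4-N5 is 2.13 Å long (0.19).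

The point at 100% of that stretch is not the path's end: its energy stands 16.0 kcal/mol above the minimum at the product end of the path. The calculation gives a reaction energy of -3.7 kcal/mol in electronic energy between the minima at the two ends of the path at B3LYP-D3(BJ)/def2-SVP in the gas phase.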